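The forecaster could see the structures, the bonds that change, the level and the medium, and it could see no number of the calculation. The step as drawn is `CO[C@:9]1(C(C)(C)C)[CH:5]=[CH:1][C:6]1=O>>CO/[C:9](C(C)(C)C)=[CH:5]/[CH:1]=[C:6]=O`. The step drawn here, read from left to right, is an electrocyclic ring opening of a cyclobutenone to a vinylketene.

The left-hand structure is a four-membered ring. Its atoms, in order around the ring, are C9, C5, C1 and C6. C6 carries the carbonyl oxygen, C5 and C1 are joined by the ring's double bond and each carry one hydrogen, and C9 carries a methoxy group and a tert-butyl group. On the right the ring is gone: C6-C9 breaks, C5-C9 rises to a double bond, C1-C5 drops to a single bond, and C6-C1 rises to a double bond, which leaves C6 doubly bonded to both C1 and its oxygen.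

The forecaster inferred from the drawn product that the methoxy group would turn outward and the tert-butyl group inward. An outward oxygen lone pair should mix into the developing pi system, and that mixing should lower the barrier relative to a purely alkylated case. The inward tert-butyl group should exact a price in return, and the carbonyl carbon at the other end of the breaking bond should add little donor help. The forecaster concluded that the barrier should reflect this balance of help and cost. The forecaster pictured the breaking bond stretched beyond a single bond but still short of cleavage. The forecaster assumed a fairly synchronous opening, and it expected a central transition state, roughly midway in character between reactant and product.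

In the calculation, the path runs in one stage. For the energies, the level is PBE0-D3(BJ)/def2-SVP//B3LYP-D3(BJ)/def2-SVP in the gas phase and the energies are given in electronic energy, unless something else is named; a barrier is counted from the minimum at the reactant end of the path. How far does a continuum medium move the climb? Going from the gas phase to the SMD (solvation model based on density) continuum model of acetonitrile at B3LYP-D3(BJ)/def2-SVP, in electronic energy, moves the barrier, counted from the reactant at its lowest located minimum, by 1.0 kcal/mol, which counts as about the same. A second medium comes next: going from the gas phase to the SMD (solvation model based on density) continuum model of toluene at B3LYP-D3(BJ)/def2-SVP, in electronic energy, moves the barrier, counted from the reactant at its lowest located minimum, by 0.5 kcal/mol, which counts as about the same. Turning to the height of the saddle point, the barrier in electronic energy above the minimum at the reactant end of the path in the gas phase, always with the saddle point and the minima on both sides as optimised at B3LYP-D3(BJ)/def2-SVP, comes to 25.2 kcal/mol at B3LYP-D3(BJ)/def2-SVP, 25.3 kcal/mol at B3LYP-D3(BJ)/6-31G(d), 26.6 kcal/mol at PBE0-D3(BJ)/def2-TZVP, 30.0 kcal/mol at ωB97X-D/6-311+G(d,p) and 27.8 kcal/mol at PBE0-D3(BJ)/def2-SVP. The blind forecast of 27.0 kcal/mol for the barrier in electronic energy above the minimum at the reactant end of the path at PBE0-D3(BJ)/def2-SVP//B3LYP-D3(BJ)/def2-SVP in the gas phase came out 0.8 kcal/mol too low, which counts as a hit. Ring and open chain are separated by a 2.2 kcal/mol reaction energy in electronic energy between the minima at the two ends of the path at PBE0-D3(BJ)/def2-SVP//B3LYP-D3(BJ)/def2-SVP in the gas phase.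

Geometry is the next question, and C6-C9 is the bond to ask about. This bond starts from a C6-C9 distance of 1.59 Å at the reactant end of the path and comes to a C6-C9 distance of 2.14 Å at the transition state. On this distance, the forecast of 2.05 Å for C6-C9 came out 0.09 Å too short, which counts as a hit.

Charges and bond orders come in here: charges are IAO charges and bond orders are Wiberg bond orders in the IAO basis, at B3LYP-D3(BJ)/def2-SVP. The two ends of the breaking bond start with a charge of 0.34 e on C6 at the reactant end of the path and a charge of 0.17 e on C9. The saddle point then has a charge of 0.34 e on C6 at the transition state and a charge of 0.14 e on C9. Its four changing bonds show a bond order of 0.37 for C6-C9 and a bond order of 1.36 for C6-C1. Alongside them stand a bond order of 1.30 for C5-C9 and a bond order of 1.40 for C1-C5. C6-C9 has covered 60% of the way to its product bond order. As to the character of the saddle point, the blind forecast that the transition state would be central does not hold: the transition state is late.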